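Two bonds have to change in `C[S@@:4](=[O:8])[CH2:1]/[CH:2]=[CH:9]/c1ccccc1>>C[S:4][O:8][C@@H:9](c1ccccc1)[CH:2]=[CH2:1]`: C9-O8 forms and C1-S4 breaks. Reading the drawing the way one reads any scheme, S4 carries a methyl group, O8 and the methylene carbon C1, and the chain runs from C1 through C2 to C9, which bears the phenyl ring. On the right-hand side the sulfur has let go of C1, and O8 is bonded to C9 and still bonded to S4. C2-C1 rises to a double bond, C9-C2 drops to a single bond, and S4-O8 drops to a single bond. The stereocentre at S4 on the left is gone on the right, and C9 is a new stereocentre. As drawn, from left to right, this step is a [2,3]-sigmatropic rearrangement of an allylic sulfoxide or selenoxide (the Mislow-Evans type).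

The calculation has the reacting atoms at the saddle point in a ring of five atoms. That saddle point and the minima on both sides were optimised at B3LYP-D3(BJ)/def2-SVP; each other level below is a single point on those structures. For anyone planning to use this step, two things are open. How high is the barrier, and how far does that number differ from one level to the next? And where does the product stand against the reactant? A synthetic chemist who meets a barrier in a paper wants to know the level behind it; here the levels come one at a time.

The level is B3LYP-D3(BJ)/def2-SVP in the gas phase, the energies are given in electronic energy and a barrier is counted from the reactant at its lowest located minimum, unless something else is named. The step costs a barrier of 12.4 kcal/mol above the reactant at its lowest located minimum, in electronic energy at B3LYP-D3(BJ)/def2-SVP in the gas phase. Its energy balance is a reaction energy that comes to -6.5 kcal/mol between the reactant and the product, each at its lowest located minimum, in electronic energy at B3LYP-D3(BJ)/def2-SVP in the gas phase.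

With the structures left as they were, a single point has the step costing a barrier of 25.7 kcal/mol above the reactant at its lowest located minimum, in electronic energy at M06-2X/def2-TZVP//B3LYP-D3(BJ)/def2-SVP in the gas phase. From B3LYP-D3(BJ)/def2-SVP to M06-2X/def2-TZVP//B3LYP-D3(BJ)/def2-SVP the barrier, counted from the reactant at its lowest located minimum, rises by 13.3 kcal/mol; both barriers are in electronic energy in the gas phase. The energy balance here is a reaction energy that comes to 1.5 kcal/mol between the reactant and the product, each at its lowest located minimum, in electronic energy at M06-2X/def2-TZVP//B3LYP-D3(BJ)/def2-SVP in the gas phase.

In the other single point on those structures, the calculation has the step costing a barrier of 26.0 kcal/mol above the reactant at its lowest located minimum, in electronic energy at ωB97M-V/def2-TZVP//B3LYP-D3(BJ)/def2-SVP in the gas phase. For the two ends of the step there is a reaction energy that comes to 2.5 kcal/mol between the reactant and the product, each at its lowest located minimum, in electronic energy at ωB97M-V/def2-TZVP//B3LYP-D3(BJ)/def2-SVP in the gas phase. From B3LYP-D3(BJ)/def2-SVP to ωB97M-V/def2-TZVP//B3LYP-D3(BJ)/def2-SVP the barrier, counted from the reactant at its lowest located minimum, rises by 13.6 kcal/mol; both barriers are in electronic energy in the gas phase.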